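`C1CC1[C:2]#[N+:6][O-:9].COC[C:1]#[CH:4]`

Student: What does putting a methoxymethyl group in place of the methyl group on C1 do to this ring closure?

Tutor: Start with what both reactions share. The same molecule, `C1CC1[C:2]#[N+:6][O-:9]`, is one partner in each, with C2 bonded to N6, N6 bonded to O9, and a three-membered carbon ring attached to C2. The other partner in each has a triple bond between C1 and C4, with a hydrogen on C4. Drawn for the methoxymethyl member, the reaction is `C1CC1[C:2]#[N+:6][O-:9].COC[C:1]#[CH:4]>>COC[c:1]1[o:9][n:6][c:2](C2CC2)[cH:4]1`, and for the methyl member it is `C1CC1[C:2]#[N+:6][O-:9].C[C:1]#[CH:4]>>C[c:1]1[o:9][n:6][c:2](C2CC2)[cH:4]1`. In both, two bonds form, C2-C4 and O9-C1, so a ring of five atoms closes.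

What differs is one group, the one on C1. That atom gains a bond, O9-C1, so the change sits directly on a reacting atom. In one member the group is methyl. In the other it is methoxymethyl, whose oxygen stands two bonds away from C1.

That leaves some open questions. Does the barrier move, and in which direction? Does the charge on C1 respond? Do the forming bonds and the other reacting atoms respond as well? Where does each step end?

Take the barrier. The level is ωB97M-V/def2-TZVP//B3LYP-D3(BJ)/def2-SVP in the gas phase, the energies are given in electronic energy and a barrier is counted from the separated molecules, unless something else is named. In the calculation, going from the methyl member to the methoxymethyl member lowers the barrier in electronic energy above the separated molecules at ωB97M-V/def2-TZVP//B3LYP-D3(BJ)/def2-SVP in the gas phase by 1.9 kcal/mol, from 14.0 kcal/mol to 12.1 kcal/mol.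

Now look at each transition state. By bond order is meant the Wiberg bond order in the IAO basis, by charge the IAO charge, at B3LYP-D3(BJ)/def2-SVP. As for the place on the path, the transition state is early in both members.

The atom that carries the group comes next, and O9-C1 closes at this atom. Here the charge on C1 at the transition state of the methyl member, 0.02 e, is more positive than that at the transition state of the methoxymethyl member, -0.01 e.

Then the rest of the forming ring. How far have C2-C4 and O9-C1 come in each member, what charge sits on C2, O9 and C4, and how evenly do the two forming bonds change? The two members are about the same in the mean share of their change in bond order that the two forming bonds have made, the charge on C2, the charge on O9, the charge on C4 and the synchronicity, all at the transition state.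

Now the end of the step. Each product has the three-membered carbon ring on C2 and the varied group on C1, in a ring that also holds O9 and N6. For these two products, the reaction energy in electronic energy between the separate, relaxed molecules of the two sides at ωB97M-V/def2-TZVP//B3LYP-D3(BJ)/def2-SVP in the gas phase for the methyl member, -85.4 kcal/mol, and that for the methoxymethyl member, -86.1 kcal/mol, are about the same.

Finally, look at the barriers at the level used for the structures themselves: the barrier in electronic energy above the separated molecules at B3LYP-D3(BJ)/def2-SVP in the gas phase for the methyl member, 10.1 kcal/mol, is higher than that for the methoxymethyl member, 8.1 kcal/mol.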